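Which of the two new bonds on the alkyne has come further by the time this step reaches its transition state? On the board we have `COc1cccc([C:3]#[CH:1])c1.C1CO[BH:8]O1>>COc1cccc(/[CH:3]=[CH:1]/[B:8]2OCCO2)c1`. As drawn, from left to right, this step is a hydroboration of an alkyne by a free monomeric borane, boron and hydrogen adding to one side over four centres. Partner A is `[CH:1]#[C:3]c1cccc(OC)c1`, which bears C1 and C3, and partner B is `[BH:8]1OCCO1`, which bears H8 and B8.

Let us read the drawing slowly. Partner A is a terminal alkyne: C1 carries its own hydrogen, and C3 carries the benzene ring, with the methoxy group meta to the alkyne. Partner B is a five-membered ring of one boron, two oxygens and two carbons. On that ring, B8 carries H8. Now the changes as drawn: C1-B8 forms, C3-H8 forms, and B8-H8 breaks. That leaves us with several open questions. How long are these three bonds at the saddle point, and how far has each one come? Which partner gives up electrons? What moves in the reacting mode? How high is the barrier, and where does the step end?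

We begin with the geometry. The optimised saddle point has 1.76 Å for C1-B8 and 1.71 Å for C3-H8 and 1.26 Å for B8-H8 at the transition state. For scale, we set beside these B8-H8 at 1.20 Å at the reactant end of the path, and then C1-B8 at 1.54 Å at the product end of the path and C3-H8 at 1.10 Å.

One convention comes in here: by bond order is meant the Wiberg bond order in the IAO basis, by charge the IAO charge, at B3LYP-D3(BJ)/def2-SVP. With that in hand, we can turn to the new bonds. C1-B8 has covered 53% of the way to its product bond order at the transition state, while C3-H8 has covered 17% of the way to its product bond order. Of these two, C1-B8 is further along than C3-H8 at the transition state: the bond order of C1-B8 at the transition state, 0.54, is larger than that of C3-H8, 0.16. Over the whole set, the three forming and breaking bonds have made 33% of their change in bond order on average at the transition state, and this is an early transition state. Along the path the bonds change in one stage.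

Next, the electrons. In the calculation, partner A has given up 0.23 e of charge at the transition state, and partner B has taken up 0.23 e of charge at the transition state.

And the motion? The saddle point has a single imaginary frequency of 652i cm-1, and C3-H8 makes up 82% of the stretching of the three forming and breaking bonds in the imaginary mode.

Only now do we come to energies. Unless something else is named, barriers are counted from the separated molecules and given in electronic energy, in the gas phase, at ωB97M-V/def2-TZVP//B3LYP-D3(BJ)/def2-SVP. The calculation gives a barrier of 34.2 kcal/mol above the separated molecules, in electronic energy at ωB97M-V/def2-TZVP//B3LYP-D3(BJ)/def2-SVP in the gas phase. The step closes with a reaction energy that comes to -50.2 kcal/mol between the separate, relaxed molecules of the two sides, in electronic energy at ωB97M-V/def2-TZVP//B3LYP-D3(BJ)/def2-SVP in the gas phase.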